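Here is your molecule: `COc1cc(C(=O)O)ccc1Cn1ccc2c[cH:3][c:5]([N:1]([CH:2]3CCCC3)[C:7](=[O:4])[CH3:6])cc21` You asked what it costs to turn the acetyl group here, and the walk along the structure starts at the far end. Begin at the carboxylic acid on the benzene ring, pass the methoxy group, and follow the methylene arm to the ring nitrogen of an indole. Cross the indole to its benzene half, where ring carbon C5 carries N1. That nitrogen holds the cyclopentyl carbon C2 and the acetyl carbon C7, and C7 bears O4 and the methyl carbon C6. The moving part is C7-N1. The motion is a turn around the carbon-nitrogen bond in an N-aryl amide. Before the turn C5 stands on the side of O4, and after the turn C2 does. OrbMol v2 (a neural network potential) supplied energies and geometries. Ahead of the calculation, a forecaster had the drawing, the kind of step and a note on the starting form, and no number.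

The forecaster took C7-N1 for an amide bond with partial double-bond character, and reasoned that turning it would break the overlap between the nitrogen lone pair and the carbonyl, leaving the barrier of a tertiary amide as modified by the groups on N1. In the gas phase, the forecaster reasoned, no surroundings would stabilise the polar ground state, the aryl ring on N1 would compete weakly for the lone pair, and the cyclopentyl group at C2 would crowd the planar amide and relax at the saddle as nitrogen pyramidalised, all of which pointed to a lower barrier than that of a simple dialkyl amide. The start, as the forecaster read it, had the aryl ring beside O4 and the cyclopentyl group pressed against C6, the less favourable arrangement for a tertiary anilide. After the turn, the forecaster thought, the ring, standing almost perpendicular to the amide plane, would sit face-on next to C6, while the branched alkyl group took the smaller oxygen side, where one of its hydrogens could touch O4, and the ring's electrons met less repulsion from the oxygen lone pairs. The forecaster therefore placed the end below the start, and took the barrier measured from that higher minimum to be reduced further. At the saddle, lost conjugation was judged to stretch C7-N1.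

Now the calculation answers your question. The zero is the starting form, with gas-phase electronic energy. The turn costs a barrier of 13.1 kcal/mol. The path started from one initial conformer. The step ends 3.5 kcal/mol below its start, and the end form then faces a barrier of 16.6 kcal/mol for the way back.

Now the motion itself. The torsion angle O4-C7-N1-C2 passes from about 180° through 68° in the transition structure to about -5°. The dihedral angle O4-C7-N1-C5 is about 0° before the turn, -68° in the transition structure and about -170° after the turn. At the saddle point both groups on N1 lean toward O4, one on each face of the carbonyl plane. At the saddle point C7-N1 stands at 1.44 Å; it is 1.37 Å before the turn and 1.37 Å after the turn. C7-O4 goes from 1.22 Å before the turn to 1.21 Å in the transition structure and to 1.22 Å after the turn, and C7-C6 measures 1.50 Å at the transition state, against 1.52 Å before the turn and 1.51 Å after the turn. The sum of the three bond angles at N1 reads about 345° in the transition structure, against 360° before the turn and 359° after the turn. Just one of the two paths over the top was followed. The twist about C5-N1 (zero when flat) moves from about 80° through about 50° at the saddle to about 80°. OrbMol v2 approximates ωB97M-V with def2-TZVPD.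

The verdicts remain. The forecast of 13.5 kcal/mol for the barrier ended up 0.4 kcal/mol too high. The guess for the end minus the start, -3.0 kcal/mol, turned out 0.5 kcal/mol too high. For the axis at the saddle point the guess, 1.44 Å, equals what was computed.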